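`N[NH:9][CH:3]=O.N/[CH:5]=[CH:8]\N`

Let us start with the bonds. C3-C5 forms, N9-C8 forms, and N9-C3 breaks. We draw the two molecules side by side: `N[NH:9][CH:3]=O` and `N/[CH:5]=[CH:8]\N`. In the hydrazide, N9 is joined to the formyl carbon C3. In the alkene, C5 and C8 each carry an amino group. The product is `N[C@H:5]([CH:3]=O)[C@@H:8](N)[NH:9]N`, so the formyl group ends up on C5 and the hydrazine nitrogen N9 on C8. C8-C5 drops to a single bond. At the saddle point the reacting atoms C3, C5, C8 and N9 form a ring of four atoms.

The saddle point and the minima on both sides of it are optimised at B3LYP-D3(BJ)/def2-SVP, and every other level we discuss is a single point on those geometries. Before any energy goes on the board we fix our convention: barriers are counted from the separated molecules; unless something else is named they are given in electronic energy, in the gas phase, at B3LYP-D3(BJ)/def2-SVP.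

What is open? How high is the barrier of this step, what does the dispersion term do to it, and what does going to the other level do to it?

We take the shifts before the barriers. On the dispersion term, the calculation finds that at B3LYP-D3(BJ)/def2-SVP, in electronic energy, the D3(BJ) dispersion term lowers the barrier, counted from the separated molecules, by 6.9 kcal/mol. Then we turn to the other level, where in electronic energy in the gas phase, the change from B3LYP-D3(BJ)/def2-SVP to ωB97M-V/def2-TZVP//B3LYP-D3(BJ)/def2-SVP raises the barrier, counted from the separated molecules, by 4.4 kcal/mol.

Now the barriers themselves go on the board, in the same order of levels. For the geometry's own level we write a barrier in electronic energy above the separated molecules at B3LYP-D3(BJ)/def2-SVP in the gas phase that comes to 25.8 kcal/mol. With the dispersion term left out, the computed value is a barrier in electronic energy above the separated molecules at B3LYP/def2-SVP//B3LYP-D3(BJ)/def2-SVP in the gas phase that comes to 32.8 kcal/mol. Beside them, as our third entry, stands a barrier in electronic energy above the separated molecules at ωB97M-V/def2-TZVP//B3LYP-D3(BJ)/def2-SVP in the gas phase that comes to 30.2 kcal/mol.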